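`O=[N+]([O-])c1ccc([N+:9]([CH-:6][CH:2]=[CH2:1])=[CH2:4])cc1`

Here is the one question we want answered at this whiteboard: how much of the new C4-C1 bond exists when the molecule stands at its transition state? Let us write the step down as drawn: `O=[N+]([O-])c1ccc([N+:9]([CH-:6][CH:2]=[CH2:1])=[CH2:4])cc1>>O=[N+]([O-])c1ccc([N:9]2[CH:6]=[CH:2][CH2:1][CH2:4]2)cc1`. As drawn, from left to right, this step is a 1,5-electrocyclisation of a C-vinyl azomethine ylide.

We read the left side atom by atom. N9 carries a formal positive charge and three groups: the benzene ring, with the nitro group opposite N9; the methylene end C4, joined to N9 by a double bond; and C6, which bears a formal negative charge. C6 is joined to C2, and C2 is double-bonded to C1, a second methylene end. Now the right side. The product holds a five-membered ring. Walking round it, we pass N9, C6, C2, C1 and C4, and the benzene ring stays outside on N9.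

What has to change? One bond forms, C4-C1, and no bond breaks. C6-C2 rises to a double bond. C2-C1 drops to a single bond, and so does N9-C4. The formal charges on N9 and C6 are gone on the right.

That leaves us several open questions. How long is the forming bond at the transition state? The optimised structure has C4-C1 measuring 2.52 Å at the transition state, and beside it we write C4-C1 measuring 1.55 Å at the product end of the path.

Charges are IAO charges and bond orders are Wiberg bond orders in the IAO basis, at B3LYP-D3(BJ)/def2-SVP. What, then, does the new bond look like at that point? We find a C4-C1 bond order of 0.43 at the transition state, and C4-C1 has made 30% of its change in bond order. And the three bonds of the old framework? There the calculation has a C6-C2 bond order of 1.49, an N9-C4 bond order of 1.26 and a C2-C1 bond order of 1.47.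

As the two methylene ends meet, does charge move on them? On C4 we read a charge of -0.33 e on C4 at the reactant end of the path and a charge of -0.28 e on C4 at the transition state. On C1 we read a charge of -0.35 e on C1 at the reactant end of the path and a charge of -0.33 e on C1 at the transition state.

Where between reactant and product does this structure lie? In the calculation, the transition state is early. Does anything stop along the way? Here the path has a single stage.

Now the energies, and we fix our terms: unless something else is named, an energy here is an electronic energy at ωB97M-V/def2-TZVP on geometries from B3LYP-D3(BJ)/def2-SVP in the gas phase, and a barrier is counted from the minimum at the reactant end of the path. How high is the climb? The calculation gives a barrier in electronic energy above the minimum at the reactant end of the path at ωB97M-V/def2-TZVP//B3LYP-D3(BJ)/def2-SVP in the gas phase that comes to 7.6 kcal/mol. And where does the step end? We close the board with a reaction energy in electronic energy between the minima at the two ends of the path at ωB97M-V/def2-TZVP//B3LYP-D3(BJ)/def2-SVP in the gas phase that comes to -52.2 kcal/mol.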